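Read from the labelled reaction `COc1ccc([C@@H:3](C)[c:9]2[n:2][o:7][c:5](=O)[o:1]2)cc1>>COc1ccc([C@@H:3](C)[N:2]=[C:9]=[O:1])cc1.O=[C:5]=[O:7]`, one bond has to be made, C3-N2, and three have to be broken: C3-C9, N2-O7 and C5-O1. As drawn, from left to right, this step is a loss of carbon dioxide from a dioxazolone to an isocyanate (the Lossen type).

The reactant holds a five-membered ring of two carbons, two oxygens and one nitrogen. Going round it, the atoms run C9, N2, O7, C5, O1 and back to C9. Outside the ring, C5 carries a carbonyl oxygen, N2 carries no substituent, and C9 carries C3. The ring is therefore joined to the rest of the molecule through C9 alone. C3 is a stereocentre, and its four substituents are a hydrogen, a methyl group, a para-methoxyphenyl group and C9. The methoxy group stands para to C3 on the benzene ring, and no bond of that ring or of the methoxy group appears among the changes.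

In the step, C3 gives up its bond to C9 and takes N2 as its new partner. The hydrogen, the methyl group and the aryl group stay on C3, and the drawn stereo mark is the same on both sides, with N2 in the place of C9. The ring opens at N2-O7 and at C5-O1, and its five atoms end up in two separate molecules. C9-O1 rises to a double bond, and O7-C5 rises to a double bond. In the isocyanate, N2 bears C3 and C9, and C9 bears N2 and O1. In carbon dioxide, C5 bears O7 and the former carbonyl oxygen.

Barriers from the reactant at its lowest located minimum, in electronic energy, in the gas phase, on geometries optimised at B3LYP-D3(BJ)/def2-SVP. 44.8 kcal/mol at M06-2X/def2-TZVP, 41.1 kcal/mol at ωB97M-V/def2-TZVP: this step's barrier moves by -3.7 kcal/mol between the two. Eight of ten of the 132 steps of its class computed alike show a move between -4.8 kcal/mol and -3.6 kcal/mol, with a median of -4.2 kcal/mol: this step lies inside that span. A next step of this class computed alike: its barrier at M06-2X/def2-TZVP plus the class's median, give or take 0.6 kcal/mol, is what to expect at ωB97M-V/def2-TZVP: it held in eight of ten or more of these steps. Held against this step: the sum, 40.6 kcal/mol, lies 0.5 kcal/mol from the barrier at ωB97M-V/def2-TZVP, 41.1 kcal/mol: inside the allowance.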